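Start with what sits on the reacting atoms. The small partner, `Br[C:4]#[N+:3][O-:8]`, is bromonitrile oxide: C4 carries a bromine and is triply bonded to N3, and N3 carries O8. As drawn, N3 bears the positive charge and O8 the negative one. The other partner, `CC1=CCCC1=O`, is a cyclopentenone: a ring of five carbons holding a ketone, an alkene and a methyl group on that alkene. With labels, `C[C:9]1=[CH:5]CCC1=O`, the alkene carbons are C9 and C5. C9 carries the methyl group and is bonded directly to the ketone carbon. C5 carries one hydrogen and is bonded to a ring methylene.

The whole change is `Br[C:4]#[N+:3][O-:8].C[C:9]1=[CH:5]CCC1=O>>C[C@@:9]12C(=O)CC[C@@H:5]1[C:4](Br)=[N:3][O:8]2`. Two bonds form: C4-C5 forms, joining the bromine-bearing carbon to the hydrogen-bearing alkene carbon, and O8-C9 forms, joining the oxygen to the methyl-bearing alkene carbon. In the same step the C5-C9 double bond drops to a single bond, and the C4-N3 triple bond drops to a double bond.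

The product, `C[C@:9]12[O:8][N:3]=[C:4](Br)[C@H:5]1CCC2=O`, has two five-membered rings fused along one shared bond. That shared bond is C5-C9. The new ring holds, in order, C9, C5, C4, N3 and O8. The bromine stays on C4, which is now doubly bonded to N3. The methyl group stays on C9, which now has four non-hydrogen neighbours: the methyl carbon, the ketone carbon, C5 and O8. The ketone stays in the old ring, right next to C9. C5 keeps its hydrogen and now has C4, C9 and the ring methylene as its other neighbours. The two ring methylenes still link C5 to the ketone carbon.

For this reaction's class there is a card, counted over 34 reactions that we computed ourselves; as drawn, each is a 1,3-dipolar cycloaddition of a nitrile oxide to an alkene, and each has a path that joins its two ends; all of them pair a nitrile oxide with a cyclic enone, and have 10 to 12 non-hydrogen atoms in all. A barrier counts from the separated molecules; all energies are electronic, at ωB97M-V/def2-TZVP//B3LYP-D3(BJ)/def2-SVP in the gas phase. The card's median barrier is 12.2 kcal/mol, and eight of ten of its barriers lie between 8.8 kcal/mol and 15.0 kcal/mol. As an estimate for a member left out, the median of the others has a mean absolute error of 2.3 kcal/mol; for 41% of the members it lies within two kcal/mol. The card's estimate for this reaction, made without it, comes to 12.3 kcal/mol. Computed for this reaction itself, the barrier is 10.9 kcal/mol. Against the card's middle eight tenths this barrier lies inside the span. The estimate is 1.4 kcal/mol too high; this miss is smaller than the card's mean error, 2.3 kcal/mol. At the saddle point, C4-C5 measures 2.11 Å to 2.26 Å in eight of ten of the card's reactions, 2.21 Å by the card's estimate and 2.22 Å in the calculation; O8-C9 measures 2.16 Å to 2.56 Å in eight of ten of the card's reactions, 2.30 Å by the card's estimate and 2.48 Å in the calculation. Judged by how far the bond changes have come, the transition state is early.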